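Notes to self on the ethyl shift in `CC1=C[N@H+:7]([CH2:1]C)[C-:6]=C1`, which ends as `Cc1c[c:6]([CH2:1]C)[nH:7]c1`.

The bonds that change as drawn: C1-C6 forms and C1-N7 breaks. C1 is the methylene carbon of the ethyl group. In the reactant it hangs on N7, the ring nitrogen, which also carries a hydrogen and a formal positive charge. C6 is the ring carbon next to N7, drawn with a formal negative charge and bearing no hydrogen. In the product the ethyl group sits on C6, N7 keeps its hydrogen, and both formal charges are gone. So the ethyl group moves from one ring atom to its direct neighbour. C1, C6 and N7 are the only reacting atoms, and at the transition state they make a ring of three atoms. The methyl group on the other side of the ring stays where it is, and the five-membered ring keeps all of its atoms.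

Questions for the walk along the path. Where does the transition state lie in the stretch in which the bonds change? How far has each of the two bonds come there? How high is the top? Is there any stop on the way, or is it one pass?

Conventions before any number appears. For the bond data, charges are IAO charges and bond orders are Wiberg bond orders in the IAO basis. For the energies, unless something else is named, an energy here is an electronic energy at B3LYP-D3(BJ)/def2-SVP in the gas phase, and a barrier is counted from the minimum at the reactant end of the path.

On the question of stops, the path has a single stage. That leaves one top to find, and the transition state comes at 37% of the stretch of the path in which the bonds change.

What to look at there is the triangle itself: the distance from C1 to the nitrogen it is leaving, and the distance from C1 to the carbon it is heading for. The calculation gives that at 37% of the stretch of the path in which the bonds change the electronic energy at B3LYP-D3(BJ)/def2-SVP in the gas phase is 27.3 kcal/mol above the minimum at the reactant end of the path, with C1-C6 at 2.26 Å (bond order 0.29), C1-N7 at 1.97 Å (0.46). As for the two bonds at this place, at the transition state, C1-C6 is less advanced than C1-N7. On the position of the top, judged by how far the bond changes have come, the transition state is early.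

Each bond also has its own midpoint on the path, worth noting for later. For the bond to nitrogen, C1-N7 reaches half of its change at 36% of the stretch of the path in which the bonds change. For the bond to carbon, C1-C6 reaches half of its change at 52% of that stretch.

Now the height. From the path itself the calculation gives a barrier of 27.3 kcal/mol in electronic energy above the minimum at the reactant end of the path at B3LYP-D3(BJ)/def2-SVP in the gas phase. A single-point energy on the same geometries gives a barrier of 30.4 kcal/mol in electronic energy above the minimum at the reactant end of the path at ωB97M-V/def2-TZVP//B3LYP-D3(BJ)/def2-SVP in the gas phase.

Next thing to check is the product end of the stretch: where does C1 stand relative to C6 and to N7 once the ethyl group has crossed over, and what is the energy there? The calculation gives that at 97% of the stretch of the path in which the bonds change the electronic energy at B3LYP-D3(BJ)/def2-SVP in the gas phase is -24.4 kcal/mol above the minimum at the reactant end of the path, with C1-C6 at 1.73 Å (bond order 0.93), C1-N7 at 2.27 Å (0.02).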